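The question is how high the barrier of this step is, and what that number depends on. In `COB(OC)/[CH:9]=[CH:1]/[CH:5]=[CH2:4].N#C[C:7]#[CH:6]>>COB(OC)[C@H:9]1[CH:1]=[CH:5][CH2:4][CH:6]=[C:7]1C#N`, C9 carries a boron atom with two methoxy groups and C4 is a bare methylene end, while C7 carries the cyano group and C6 bears one hydrogen. C4-C6 and C9-C7 are the two bonds that form. A ring of six atoms closes. C1-C5 rises to a double bond, C4-C5 and C1-C9 each drop to a single bond, and C6-C7 goes from a triple to a double bond. The step drawn here, read from left to right, is a Diels-Alder reaction with an alkyne as the dienophile.

Two things stay open. Which kind of energy does a quoted barrier use? From which starting point is it counted?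

To fix a reference, unless the sentence names something else, read every energy as electronic energy at ωB97M-V/def2-TZVP on geometries from B3LYP-D3(BJ)/def2-SVP in the gas phase and every barrier as measured from the separated molecules. On that footing the step has an 18.2 kcal/mol barrier at ωB97M-V/def2-TZVP//B3LYP-D3(BJ)/def2-SVP in the gas phase, in electronic energy, above the separated molecules.

With zero-point energy the step has a 19.3 kcal/mol barrier at ωB97M-V/def2-TZVP//B3LYP-D3(BJ)/def2-SVP in the gas phase, in electronic energy with zero-point energy, above the separated molecules. In enthalpy the calculation finds an 18.6 kcal/mol barrier at ωB97M-V/def2-TZVP//B3LYP-D3(BJ)/def2-SVP in the gas phase, in enthalpy, above the separated molecules. The free energy of activation is the free-energy difference between the saddle point and its starting state, the quantity that enters the rate constant of the step. With the harmonic treatment the step carries a 30.8 kcal/mol barrier at ωB97M-V/def2-TZVP//B3LYP-D3(BJ)/def2-SVP in the gas phase, in free energy (harmonic, 1 atm), above the separated molecules. Treating the low modes after Grimme brings a 31.4 kcal/mol barrier at ωB97M-V/def2-TZVP//B3LYP-D3(BJ)/def2-SVP in the gas phase, in free energy (low modes after Grimme, 1 atm), above the separated molecules. A change of standard state brings a 28.9 kcal/mol barrier at ωB97M-V/def2-TZVP//B3LYP-D3(BJ)/def2-SVP in the gas phase, in free energy (harmonic, 1 M), above the separated molecules, and with the Grimme treatment a 29.5 kcal/mol barrier at ωB97M-V/def2-TZVP//B3LYP-D3(BJ)/def2-SVP in the gas phase, in free energy (low modes after Grimme, 1 M), above the separated molecules.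

Each barrier so far starts from the separated molecules. The two partners also form a complex, and this minimum at the reactant end of the path is a starting point of its own. Counted from it, the step has a 19.6 kcal/mol barrier at ωB97M-V/def2-TZVP//B3LYP-D3(BJ)/def2-SVP in the gas phase, in electronic energy, above the complex of the two partners. The same start in free energy yields a 24.1 kcal/mol barrier at ωB97M-V/def2-TZVP//B3LYP-D3(BJ)/def2-SVP in the gas phase, in free energy (harmonic, 1 atm), above the complex of the two partners.

How far apart do the two zeros lie? Counted from the complex of the two partners the barrier in electronic energy at B3LYP-D3(BJ)/def2-SVP in the gas phase is 2.5 kcal/mol higher than counted from the separated molecules. One caution: in a basis of this size each partner borrows the other's basis functions once the two are close, which lowers the complex and the transition state by a few kcal/mol against the separated molecules (basis-set superposition).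

The path ends at `COB(OC)[C@H]1C=CCC=C1C#N`. The step has a -61.9 kcal/mol reaction energy at B3LYP-D3(BJ)/def2-SVP in the gas phase, in electronic energy, between the minima at the two ends of the path. It also has a -63.2 kcal/mol reaction energy at ωB97M-V/def2-TZVP//B3LYP-D3(BJ)/def2-SVP in the gas phase, in electronic energy, between the minima at the two ends of the path.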